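`C=[CH:4][CH2:9][C:8](O)=[O:6]`

Let us put the bonds on the board: C4-O6 forms and C9-C4 breaks. That is the whole of the making and breaking in `C=[CH:4][CH2:9][C:8](O)=[O:6]>>C=[CH:4][O:6][C:8](O)=[CH2:9]`. In the acid `C=[CH:4][CH2:9][C:8](O)=[O:6]` the vinyl carbon C4 is attached to the methylene carbon C9, and C9 is attached to the carboxyl carbon C8, which carries the carbonyl oxygen O6. In `C=[CH:4][O:6][C:8](O)=[CH2:9]` the vinyl group is attached to O6, and C9 has become a terminal methylene end.

We read the remaining changes off the drawings. C9-C8 rises to a double bond. C8-O6 drops to a single bond. So the vinyl group leaves one neighbour of C8 and arrives at the other, while the hydroxyl group on C8 and the terminal double bond of the vinyl group are drawn alike on both sides.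

Now we trace the atoms that take part: C4, C9, C8, O6, and back to C4. At the saddle point the reacting atoms form a ring of four atoms.

What do we want to know about this saddle point? How high is the barrier at the level where the geometries were found? What do the other levels give on those same structures? What does the dispersion term do here? We leave all three open and write down the convention before any energy goes on the board: unless something else is named, an energy here is an electronic energy at B3LYP-D3(BJ)/def2-SVP in the gas phase, and a barrier is counted from the minimum at the reactant end of the path.

The barriers come next, one level after another. As computed, with the saddle point and the minima on both sides kept as optimised at B3LYP-D3(BJ)/def2-SVP, the barrier in electronic energy above the minimum at the reactant end of the path in the gas phase comes to 91.2 kcal/mol at B3LYP-D3(BJ)/def2-SVP, 91.5 kcal/mol at B3LYP/def2-SVP and 93.1 kcal/mol at M06-2X/def2-TZVP.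

The reaction energies get a line of their own on the board. At the geometry's own level we find a reaction energy in electronic energy between the minima at the two ends of the path at B3LYP-D3(BJ)/def2-SVP in the gas phase that comes to 32.2 kcal/mol. Next we write a reaction energy in electronic energy between the minima at the two ends of the path at B3LYP/def2-SVP//B3LYP-D3(BJ)/def2-SVP in the gas phase that comes to 31.9 kcal/mol. The third entry is a reaction energy in electronic energy between the minima at the two ends of the path at M06-2X/def2-TZVP//B3LYP-D3(BJ)/def2-SVP in the gas phase that comes to 30.4 kcal/mol.

What remains are the shifts, taken against the level of the geometries and in the same order. For the dispersion term, at B3LYP-D3(BJ)/def2-SVP, in electronic energy, the D3(BJ) dispersion term moves the barrier, counted from the minimum at the reactant end of the path, by 0.2 kcal/mol, which counts as about the same. For the third level, going from B3LYP-D3(BJ)/def2-SVP to M06-2X/def2-TZVP//B3LYP-D3(BJ)/def2-SVP, in electronic energy in the gas phase, raises the barrier, counted from the minimum at the reactant end of the path, by 1.8 kcal/mol.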